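Two bonds have to form and two have to break in `O=CC1(C=O)CC(=[S:3])C1.CC(C)[C:1](=[O:8])[O:6][OH:4]>>O=CC1(C=O)CC(=[S:3]=[O:4])C1.CC(C)[C:1]([OH:8])=[O:6]`: S3-O4 and H4-O8 form, O4-O6 and O4-H4 break. In the peracid, O4 carries H4 and is joined to O6. C1 keeps both its oxygens, yet C1-O8 drops to a single bond and O6-C1 rises to a double bond. On the other partner, S3 stands on a four-membered carbon ring, and the two aldehyde groups on the ring carbon across from it are drawn alike on both sides. The step drawn here, read from left to right, is an oxidation of a thiocarbonyl compound at sulfur to a sulfine (a thiocarbonyl oxide) by a peracid.

What has to be known now? How high does the saddle point of this step stand, what separates the two sides in energy, and how far does each figure depend on the level of theory? The saddle point and the minima on both sides were optimised at B3LYP-D3(BJ)/def2-SVP; every other level here is a single point on those geometries. Unless something else is named, an energy here is an electronic energy at B3LYP-D3(BJ)/def2-SVP in the gas phase and a barrier is counted from the separated molecules.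

Start with the geometry's own level: how high is the saddle point? The calculation finds a 5.2 kcal/mol barrier above the separated molecules, in electronic energy at B3LYP-D3(BJ)/def2-SVP in the gas phase. The whole step has a reaction energy that comes to -33.7 kcal/mol between the separate, relaxed molecules of the two sides, in electronic energy at B3LYP-D3(BJ)/def2-SVP in the gas phase.

A sceptic now asks what a second level does with this same saddle point. What barrier does it give? On those same geometries, the second level yields a 10.7 kcal/mol barrier above the separated molecules, in electronic energy at B3LYP/6-31G(d)//B3LYP-D3(BJ)/def2-SVP in the gas phase. For the two sides, it yields a reaction energy that comes to -31.6 kcal/mol between the separate, relaxed molecules of the two sides, in electronic energy at B3LYP/6-31G(d)//B3LYP-D3(BJ)/def2-SVP in the gas phase. How large is the shift in the barrier? Going from B3LYP-D3(BJ)/def2-SVP to B3LYP/6-31G(d)//B3LYP-D3(BJ)/def2-SVP, in electronic energy in the gas phase, raises the barrier, counted from the separated molecules, by 5.5 kcal/mol.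

One level remains. What does the saddle point come to here? The step has a 5.9 kcal/mol barrier above the separated molecules, in electronic energy at B3LYP-D3(BJ)/6-31G(d)//B3LYP-D3(BJ)/def2-SVP in the gas phase. The two sides are separated by a reaction energy that comes to -32.0 kcal/mol between the separate, relaxed molecules of the two sides, in electronic energy at B3LYP-D3(BJ)/6-31G(d)//B3LYP-D3(BJ)/def2-SVP in the gas phase. And the shift against the geometry's own level? Going from B3LYP-D3(BJ)/def2-SVP to B3LYP-D3(BJ)/6-31G(d)//B3LYP-D3(BJ)/def2-SVP, in electronic energy in the gas phase, moves the barrier, counted from the separated molecules, by 0.7 kcal/mol: the two values count as about the same. Outside that comparison, ωB97M-V/def2-TZVP, which benchmarks usually find more accurate, gives this step a reaction energy of -45.6 kcal/mol on the same geometries. ωB97M-V/def2-TZVP also gives this step a barrier of 17.6 kcal/mol, though it may overshoot there.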